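`C[N-:1][N+:7]#[C:4]c1ccc(F)cc1.N#C/[CH:9]=[CH:8]\C#N>>C[N:1]1[N:7]=[C:4](c2ccc(F)cc2)[C@@H:9](C#N)[C@H:8]1C#N`

`C[N-:1][N+:7]#[C:4]C(F)(F)F.N#C/[CH:9]=[CH:8]\C#N>>C[N:1]1[N:7]=[C:4](C(F)(F)F)[C@@H:9](C#N)[C@H:8]1C#N`

The pair shown is made of two reactions of a single class: each time, from left to right as drawn, a 1,3-dipolar cycloaddition of a nitrile imine to an alkene.

The two structures differ at one position: the group on C4 is a 4-fluorophenyl group in the 4-fluorophenyl member and a trifluoromethyl group in the trifluoromethyl member. On the left-hand side of each reaction stand two molecules. One is the nitrile imine, an open chain of N1, N7 and C4, with a methyl group and a negative formal charge on N1, a positive formal charge on N7 and the varied group on C4. The other, common to both members, is an alkene whose carbons C9 and C8 each carry a cyano group. On the right-hand side stands one molecule, a five-membered ring of N1, N7, C4, C9 and C8, free of formal charges. Two bonds are new there: C4-C9 forms and N1-C8 forms. C9-C8 drops to a single bond from the double bond of the alkene. Between C4 and N7 the left-hand side draws a triple bond and the right-hand side a double bond. The changed group stands directly on C4, an atom whose bonds change, on both sides of both reactions. In the 4-fluorophenyl member it is joined to C4 through a ring carbon, and its fluorine sits on the ring carbon opposite; in the trifluoromethyl member it is joined through the carbon that holds all three fluorines.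

Neither kind of energy has structures of its own: structures and harmonic frequencies are those of B3LYP-D3(BJ)/def2-SVP; reaction energies are ranked with their signs, the more negative being the lower, and not ranked at 1.0 kcal/mol or less apart; the four reaction energies are computed at B3LYP-D3(BJ)/def2-SVP for the gas phase; right-hand side less left-hand side, taken between the separate, relaxed molecules of the two sides: that is either member's reaction energy; the conditions behind a free energy are an ideal gas at 1 atm for each molecule, and 298.15 K; both reactions join two molecules into one; the entropy lost with the free motion of two molecules enters only the free energy, with a plus sign.

The reaction energies in electronic energy are -59.9 kcal/mol (the 4-fluorophenyl member) and -59.8 kcal/mol (the trifluoromethyl member); the two differ by 0.1 kcal/mol: too close to call.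

For the reaction energy in free energy the calculation returns -40.9 kcal/mol for the 4-fluorophenyl member and -39.8 kcal/mol for the trifluoromethyl member: the 4-fluorophenyl member is lower in reaction energy by 1.1 kcal/mol.

On paper, the trifluoromethyl member's reaction forwards and the 4-fluorophenyl member's backwards add up to an exchange, whose energy is the trifluoromethyl member's reaction energy less the 4-fluorophenyl member's.

The shifts from electronic energy to free energy are +19.0 kcal/mol (the 4-fluorophenyl member) and +20.0 kcal/mol (the trifluoromethyl member); that takes the difference from +0.1 kcal/mol to +1.1 kcal/mol: a change of 1.0 kcal/mol.

The count for this class covers 149 pairs built from 178 reactions: the median shift of a reaction energy is 19.2 kcal/mol in size, the median change of a difference 0.4 kcal/mol; eight in ten differences change by 0.8 kcal/mol or less; 101 pairs can be ranked in electronic energy, and in free energy the ranking is unchanged in 93, reversed in none and lost, as too close, in 8; the pairs counted for the class include this pair.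

For one more pair from the class, take the difference in free energy to be its value in electronic energy: within 0.8 kcal/mol of that value eight times out of ten; of the 101 ranked pairs the ranking survives in 93; one reaction energy alone shifts by 19.2 kcal/mol in the median, at least double the 0.4 kcal/mol of a difference; agreement between the two settings is counted; the accuracy of the harmonic treatment is a separate matter.

This pair: a change of 1.0 kcal/mol in the difference, outside the 0.8 kcal/mol that covers eight pairs in ten; and a ranking is possible in free energy (the 4-fluorophenyl member lower) but not in electronic energy.

How often such an estimate holds was counted on some computed cases of the class; for further cases it may hold less often.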